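Start with what the forecaster could see, and what not. It saw the drawn reactant `CC(=O)N[CH2:7][C:3]#[N:2]` and the drawn product `[C-]#[N+]CNC(C)=O`, it was told which bonds change, and it was told at which level and in which medium the answer was wanted. It saw no number of the calculation. You are in the same position for the next few minutes, so look at the structures with me.

What has to happen? The methylene carbon C7 carries the acetamido nitrogen on one side and the cyano group on the other. In the reactant C7 is joined to the cyano carbon C3. In the product it is joined to the nitrogen N2, and C3 is left as the terminal atom with a formal negative charge next to a formally positive N2. The bond C7-C3 breaks and the bond C7-N2 forms. The three reacting atoms C7, C3 and N2 make up a ring of three atoms at the saddle point.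

How did the forecaster go on from there? The forecaster pictured C7 bridging the cyano unit and partly bonded to both of its atoms. It reasoned that the cyano unit would keep its triple bond and that C7 would take on positive character. The forecaster argued that the amide nitrogen on C7 should support that positive character with its lone pair. It thought that the acetyl group would weaken this help, but it still expected a barrier below that of a plain alkyl shift. The forecaster judged the product to be the less stable isomer, so it expected a late transition state. Both changing bonds were expected to be stretched beyond ordinary single bonds. Since it expected a late position, the forecaster guessed the forming bond to be the shorter of the two.

Now to the optimised structures, and the geometry comes ahead of the energy. Where does the breaking bond start? The reactant minimum has C7-C3 measuring 1.48 Å at the reactant end of the path, and the saddle point has C7-C3 measuring 2.01 Å at the transition state. For this distance, the forecast of 2.02 Å for C7-C3 came out 0.01 Å too long, which counts as a hit. And the other side of the ring? The bond that C7 makes to nitrogen is found with C7-N2 measuring 2.07 Å, on its way to C7-N2 measuring 1.44 Å at the product end of the path. The blind forecast of 1.92 Å for C7-N2 at the transition state came out 0.15 Å too short, which counts as a hit. But the guess that the forming bond would be the shorter of the two does not hold: at the saddle point it is the longer. That the structure is a true saddle point you can tell from a single imaginary frequency of 371i cm-1.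

How high does it lie? A word on conventions is needed at this point: energies are given in electronic energy at M06-2X/def2-TZVP//B3LYP-D3(BJ)/def2-SVP in the gas phase, unless something else is named, and a barrier is counted from the minimum at the reactant end of the path. The calculation gives a 51.4 kcal/mol barrier in electronic energy above the minimum at the reactant end of the path at M06-2X/def2-TZVP//B3LYP-D3(BJ)/def2-SVP in the gas phase. On the height of the climb, the blind forecast of 48.0 kcal/mol for the barrier in electronic energy above the minimum at the reactant end of the path at M06-2X/def2-TZVP//B3LYP-D3(BJ)/def2-SVP in the gas phase came out 3.4 kcal/mol too low.

The remaining question is where on the path the saddle point stands. How far have the bonds come? You need a yardstick for that: the bond orders are of Wiberg's kind, in the IAO basis and the charges are IAO charges, at B3LYP-D3(BJ)/def2-SVP. On the breaking side, C7-C3 has made 62% of its change in bond order at the transition state. On the forming side, C7-N2 has made 30% of its change in bond order. Over the pair, the two forming and breaking bonds have made 46% of their change in bond order on average. As to the position, the blind forecast that the transition state would be late does not hold: the transition state is central.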